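One bond has to be made and three have to be broken in the reaction `CC(=O)N(C)c1cccc[c:4]1-[c:2]1[n:3][o:8][c:5](=O)[o:6]1>>CC(=O)N(C)c1cccc[c:4]1[N:3]=[C:2]=[O:6].O=[C:5]=[O:8]`: C4-N3 forms, whereas C4-C2, N3-O8 and C5-O6 break. As drawn, from left to right, this step is a loss of carbon dioxide from a dioxazolone to an isocyanate (the Lossen type). As drawn, the reactant carries a five-membered ring of C2, N3, O8, C5 and O6. C2 is attached to the benzene ring through C4, and C5 bears a carbonyl oxygen outside the ring. The ring carbon next to C4 holds an amide nitrogen with a methyl and an acetyl group, and this amide group appears unchanged on the product side. Two ring bonds are lost, N3-O8 and C5-O6, and the five-membered ring falls into two fragments. C5 leaves with O8 and its carbonyl oxygen as carbon dioxide, while N3, C2 and O6 remain with the benzene ring. With C4-C2 broken and the new bond C4-N3 in place, the benzene ring has moved from C2 to N3. C2-O6 and O8-C5 each rise to a double bond in the drawn products.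

The saddle point of this step and the minima on both sides were optimised at B3LYP-D3(BJ)/def2-SVP, and every other level named below is a single point on those geometries. How high does the saddle point lie above the reactant at each level? How large is the reaction energy? How far do these numbers differ from level to level?

Barriers are counted from the reactant at its lowest located minimum; unless something else is named they are given in electronic energy, in the gas phase, at B3LYP-D3(BJ)/def2-SVP. The level of the optimisation yields a barrier of 40.1 kcal/mol in electronic energy above the reactant at its lowest located minimum at B3LYP-D3(BJ)/def2-SVP in the gas phase. With the basis set exchanged, the calculation arrives at a barrier of 39.0 kcal/mol in electronic energy above the reactant at its lowest located minimum at B3LYP-D3(BJ)/6-31G(d)//B3LYP-D3(BJ)/def2-SVP in the gas phase. Two further levels change functional and basis set alike. The first of them yields a barrier of 45.0 kcal/mol in electronic energy above the reactant at its lowest located minimum at PBE0-D3(BJ)/def2-TZVP//B3LYP-D3(BJ)/def2-SVP in the gas phase. The second yields a barrier of 48.3 kcal/mol in electronic energy above the reactant at its lowest located minimum at M06-2X/def2-TZVP//B3LYP-D3(BJ)/def2-SVP in the gas phase.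

Now the reaction energies, taken in the same order, for the step from the reactant to the isocyanate and carbon dioxide. The level of the optimisation returns a reaction energy in electronic energy between the separate, relaxed molecules of the two sides at B3LYP-D3(BJ)/def2-SVP in the gas phase that comes to -45.2 kcal/mol. The exchanged basis set leads to a reaction energy in electronic energy between the separate, relaxed molecules of the two sides at B3LYP-D3(BJ)/6-31G(d)//B3LYP-D3(BJ)/def2-SVP in the gas phase that comes to -40.6 kcal/mol. The next level returns a reaction energy in electronic energy between the separate, relaxed molecules of the two sides at PBE0-D3(BJ)/def2-TZVP//B3LYP-D3(BJ)/def2-SVP in the gas phase that comes to -41.3 kcal/mol. The last one leads to a reaction energy in electronic energy between the separate, relaxed molecules of the two sides at M06-2X/def2-TZVP//B3LYP-D3(BJ)/def2-SVP in the gas phase that comes to -43.3 kcal/mol.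

What remains is the size of each shift in the barrier, measured against the level of the optimisation and taken in the same order. In electronic energy in the gas phase, the change from B3LYP-D3(BJ)/def2-SVP to B3LYP-D3(BJ)/6-31G(d)//B3LYP-D3(BJ)/def2-SVP lowers the barrier, counted from the reactant at its lowest located minimum, by 1.1 kcal/mol. For the next level, in electronic energy in the gas phase, the change from B3LYP-D3(BJ)/def2-SVP to PBE0-D3(BJ)/def2-TZVP//B3LYP-D3(BJ)/def2-SVP raises the barrier, counted from the reactant at its lowest located minimum, by 4.9 kcal/mol. For the last one, in electronic energy in the gas phase, the change from B3LYP-D3(BJ)/def2-SVP to M06-2X/def2-TZVP//B3LYP-D3(BJ)/def2-SVP raises the barrier, counted from the reactant at its lowest located minimum, by 8.2 kcal/mol.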